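Take the bonds that have to be made and broken in this reaction: `C[N+:1](C)([O-:9])[CH2:3]/[CH:5]=[CH:6]/c1ccc(C#N)cc1>>C[N:1](C)[O:9][C@@H:6](c1ccc(C#N)cc1)[CH:5]=[CH2:3]`. Which are they? C6-O9 forms and C3-N1 breaks. The step drawn here, read from left to right, is a [2,3]-Meisenheimer rearrangement of an allylic amine oxide.

What do you have on the left? One molecule, an amine oxide. Its nitrogen, N1, carries a formal positive charge and four substituents: two methyl groups, the oxygen O9 with its formal negative charge, and the methylene carbon C3. Where does the chain go from C3? On to C5, which is joined by a double bond to C6, and that double bond is drawn trans. C6 carries a hydrogen and a benzene ring, and the ring has a cyano group para to C6. Now walk the chain from the oxygen: O9, N1, C3, C5, C6. Which carbon receives O9? C6, the carbon that bears the ring. What happens to the double bond? C6-C5 drops to a single bond, and C5-C3 rises to a double bond. And what is new on the right? O9 now links N1 to C6, and N1 has lost its formal charge, as O9 has. C3 is the terminal methylene of a vinyl group, and C6 is a stereocentre, drawn as one enantiomer, bearing hydrogen, O9, the vinyl group and the ring.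

Electronic energies in the gas phase, barriers from the reactant at its lowest located minimum; both levels on geometries from B3LYP-D3(BJ)/def2-SVP. At M06-2X/def2-TZVP this step's barrier is 23.6 kcal/mol, at ωB97M-V/def2-TZVP 21.9 kcal/mol: a move by -1.7 kcal/mol. Among the 33 steps of its class computed alike the median move is -1.5 kcal/mol; between -1.9 kcal/mol and +0.2 kcal/mol lie eight of ten: this step lies inside that span. A median move of -1.5 kcal/mol is less than the scatter around it: the allowance counts for more than the median; take the barrier at M06-2X/def2-TZVP of a next step computed alike and add the median of its class; the barrier at ωB97M-V/def2-TZVP should lie within 1.7 kcal/mol of that: in the class itself that held for eight of ten or more of the steps. This step's own barriers, 23.6 kcal/mol at M06-2X/def2-TZVP and 21.9 kcal/mol at ωB97M-V/def2-TZVP, differ by 1.7 kcal/mol; with the median added the sum reads 22.1 kcal/mol and misses by 0.2 kcal/mol: within the allowance. The 33 steps counted include this step.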